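`CC[C:9](C(=O)OC)=[N+:1]=[N-:2].N#C[C:7](C#N)=[CH2:6]>>CC[C@:9]1(C(=O)OC)[N:1]=[N:2][CH2:6][C:7]1(C#N)C#N`

`COC(=O)[C:9](S(C)(=O)=O)=[N+:1]=[N-:2].N#C[C:7](C#N)=[CH2:6]>>COC(=O)[C@@:9]1(S(C)(=O)=O)[N:1]=[N:2][CH2:6][C:7]1(C#N)C#N`

Read from left to right, both reactions drawn here are of one class: each is a 1,3-dipolar cycloaddition of a diazo compound to an alkene.

Same in both: the alkene partner and the ester group. The alkene is one molecule throughout, with a double bond C7-C6, two cyano groups on C7 and a bare methylene end at C6. The diazo compound in each member has the chain C9, N1, N2, with N1 drawn positive and N2 drawn negative, and a methyl ester group sits on C9.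

The bond changes are shared by the ethyl member and the methylsulfonyl member. Two bonds form: C9-C7 and N2-C6. Nothing is drawn as breaking. C9-N1 drops to a single bond, and C7-C6 drops to a single bond. The double bond between N1 and N2 stays in the drawing, and the formal charges are gone from the product.

The one changed group is the remaining substituent on C9. The ethyl member has an ethyl group there, attached through its methylene carbon. The methylsulfonyl member has a methylsulfonyl group, attached through sulfur. Either way, the group sits directly on a reacting atom, one that gains a bond to C7.

Each product is a neutral five-membered ring running C9, N1, N2, C6, C7. In it, C9 has four different substituents: N1, C7, the ester group and the changed group. Each product is drawn as one stereoisomer.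

Electronic energy and the gas phase hold for every barrier here; for either member a barrier is the height above the separated molecules; both levels are asked on one set of geometries, optimised at B3LYP-D3(BJ)/def2-SVP; two barriers that lie 1.0 kcal/mol or less apart count as too close to call.

The ethyl member comes to a barrier of 5.5 kcal/mol at B3LYP-D3(BJ)/def2-SVP, the methylsulfonyl member to one of 11.3 kcal/mol: the two lie 5.8 kcal/mol apart, and the ethyl member has the lower barrier.

The barriers at B3LYP-D3(BJ)/def2-TZVP are 9.5 kcal/mol for the ethyl member and 17.3 kcal/mol for the methylsulfonyl member; between the two lies a gap of 7.8 kcal/mol, the ethyl member being the lower.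

Between B3LYP-D3(BJ)/def2-SVP and B3LYP-D3(BJ)/def2-TZVP the two barriers move by +4.0 kcal/mol (the ethyl member) and +6.0 kcal/mol (the methylsulfonyl member): the gap (the methylsulfonyl member's barrier less the ethyl member's) goes from +5.8 kcal/mol to +7.8 kcal/mol and so moves by 2.0 kcal/mol.

Across 122 counted pairs of 139 reactions in this class, the median size of a barrier's move is 2.4 kcal/mol, that of a gap's move 0.3 kcal/mol; 0.6 kcal/mol or less holds for eight of ten gaps; among the 102 pairs with a called gap at B3LYP-D3(BJ)/def2-SVP the order is the same at B3LYP-D3(BJ)/def2-TZVP for 99, the other way round for none and too close to call for 3; this pair is one of those counted.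

Should a further pair of this class come up, what the gap is at B3LYP-D3(BJ)/def2-SVP serves as the estimate at B3LYP-D3(BJ)/def2-TZVP, and 0.6 kcal/mol is what eight of ten keep within; a barrier by itself moves by 2.4 kcal/mol in the median, at least twice as far as a gap (0.3 kcal/mol); these numbers are on the change of level alone, not on how true either level is.

For this pair the gap's move is 2.0 kcal/mol: beyond the 0.6 kcal/mol of eight in ten; the order of the two holds, with the ethyl member the lower at B3LYP-D3(BJ)/def2-SVP as at B3LYP-D3(BJ)/def2-TZVP.

How often such an estimate holds was counted on some computed cases of the class; for further cases it may hold less often.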